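`C/[C:6](N)=[C:9](/O)[CH:4]=[O:7]`

The reacting atoms of this molecule carry few groups: C6 bears a methyl group and an amino group, and it is joined by a double bond to C9, which bears a hydroxyl group. C9 also holds the aldehyde carbon C4, with its one hydrogen and its doubly bonded oxygen O7. The step as drawn is `C/[C:6](N)=[C:9](/O)[CH:4]=[O:7]>>C[C@@:6]1(N)[O:7][CH:4]=[C:9]1O`.

The steps classed with this one are steps that start from one molecule, taken from a public data set and computed anew; they share one pattern of bonds with it: a carbon-oxygen bond forms, a carbon-carbon single bond becomes a double bond, a carbon-carbon double bond becomes a single bond and a carbon-oxygen double bond becomes a single bond. Membership goes by the changing bonds and by which of them share an atom, not by what else the molecule bears; the largest member has 9 non-hydrogen atoms.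

Between which atoms does the new bond run? The chain C6, C9, C4, O7 has its two ends at C6 and O7, and C6-O7 forms between these ends. At the saddle point the reacting atoms form a ring of four atoms.

What happens to the other bonds of that chain? C9-C6 drops to a single bond, C9-C4 rises to a double bond, and C4-O7 drops to a single bond.

What is new in the product? It holds a four-membered ring with one oxygen in it. C6 is now a stereocentre, bearing the methyl group, the amino group, the ring oxygen and C9. The hydroxyl group on C9 now stands on the ring's double bond, and the hydrogen on C4 stands at that bond's other end.

Counted from the minimum at the reactant end of the path: electronic energies, gas phase, geometries from B3LYP-D3(BJ)/def2-SVP throughout.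

-2.5 kcal/mol: by so much this step's barrier moves from M06-2X/def2-TZVP, 42.7 kcal/mol, to ωB97M-V/def2-TZVP, 40.2 kcal/mol. The 123 steps of its class computed alike show -2.5 kcal/mol in the median for that change, eight of ten between -3.0 kcal/mol and -2.0 kcal/mol: this step lies inside that span. For a next step of this class computed alike, add the class's median to its barrier at M06-2X/def2-TZVP and allow 0.5 kcal/mol either way for the barrier at ωB97M-V/def2-TZVP: in the class itself that held for eight of ten or more of the steps. This step's own barriers, 42.7 kcal/mol at M06-2X/def2-TZVP and 40.2 kcal/mol at ωB97M-V/def2-TZVP, differ by 2.5 kcal/mol; once the median is added the distance is 0.0 kcal/mol (the sum: 40.2 kcal/mol): within the allowance. This step is itself among the 123 steps counted.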